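The nitrile oxide `CC[C:1]#[N+:3][O-:6]` carries an ethyl group on its carbon end, C1. C1 is bonded to N3, and N3 carries O6 as the other end of the three-atom unit. As drawn, N3 bears a positive formal charge and O6 a negative one. Its partner, vinyl chloride `Cl[CH:9]=[CH2:7]`, has chlorine on C9 and two hydrogens on the methylene end C7, and these two carbons are joined by a double bond. C1 and O6 each need one new bond to an alkene carbon, and the alkene offers two different carbons, so the reaction has a fork. On the first path, the substituted carbon at carbon path, C1-C9 and O6-C7 form: `CC[C:1]#[N+:3][O-:6].Cl[CH:9]=[CH2:7]>>CC[C:1]1=[N:3][O:6][CH2:7][C@@H:9]1Cl`. Chlorine then stands on the ring carbon bonded to C1, the atom that carries the ethyl group. On the second path, the substituted carbon at oxygen path, C1-C7 and O6-C9 form: `CC[C:1]#[N+:3][O-:6].Cl[CH:9]=[CH2:7]>>CC[C:1]1=[N:3][O:6][C@H:9](Cl)[CH2:7]1`. Here chlorine stands on the ring carbon bonded to O6, and a methylene group lies between it and C1. Each path makes two bonds and closes a five-membered ring of C1, N3, O6, C7 and C9. On both, the alkene bond C7-C9 drops to a single bond, and C1-N3, drawn triple in the reactant, stands double in the product.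

The forecaster reasoned that the carbon end, with its ethyl group, would form its bond ahead of the oxygen end. It reasoned that a substituent on the alkene should therefore sit on the carbon that pairs with oxygen. Chlorine on C9 beside the ethyl-bearing C1 was thought to cost repulsion in the tighter carbon-carbon contact. The forecaster also argued that chlorine would polarise the double bond, and that C7 would carry the larger frontier-orbital coefficient toward the carbon end of the dipole. The forecaster expected that the path joining O6 to C9 and C1 to C7 would have the lower barrier.

Unless something else is named, an energy here is an electronic energy at ωB97M-V/def2-TZVP on geometries from B3LYP-D3(BJ)/def2-SVP in the gas phase and a barrier is counted from the separated molecules. On the two barriers: the blind forecast that the substituted carbon at oxygen path would have the lower barrier does not hold: the barrier in electronic energy above the separated molecules at ωB97M-V/def2-TZVP//B3LYP-D3(BJ)/def2-SVP in the gas phase on the substituted carbon at carbon path, 14.8 kcal/mol, and that on the substituted carbon at oxygen path, 14.2 kcal/mol, are about the same. Expressed as a gap, the barrier in electronic energy above the separated molecules at ωB97M-V/def2-TZVP//B3LYP-D3(BJ)/def2-SVP in the gas phase of the substituted carbon at oxygen path and that of the substituted carbon at carbon path lie 0.6 kcal/mol apart, which counts as about the same. For these two barriers, the substituted carbon at oxygen path and the substituted carbon at carbon path lie too close to name a winner.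

What do the two transition states share? Both hold the reacting atoms in a ring of five atoms. Bond orders are Wiberg bond orders in the IAO basis and charges are IAO charges, at B3LYP-D3(BJ)/def2-SVP. In position along the reaction coordinate, the transition state is early in both paths. Among the bonds that form on the first path, C1-C9 has made 32% of its change in bond order at the transition state of the substituted carbon at carbon path, and O6-C7 has made 27% of its change in bond order. The same measure on the second path reads differently at oxygen: C1-C7 has made 32% of its change in bond order at the transition state of the substituted carbon at oxygen path, and O6-C9 has made 20% of its change in bond order.

The two ends of the dipole come up for charge. The two paths are about the same in the charge on C1 and the charge on O6, all at the transition state. Turning to the alkene carbons, the first path shows C9 with a charge of -0.17 e at the transition state of the substituted carbon at carbon path and C7 with a charge of -0.25 e. The second path shows C7 with a charge of -0.32 e at the transition state of the substituted carbon at oxygen path and C9 with a charge of -0.12 e.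

The two ring products, with chlorine at different positions, close the account of the fork. The reaction energy in electronic energy between the separate, relaxed molecules of the two sides at ωB97M-V/def2-TZVP//B3LYP-D3(BJ)/def2-SVP in the gas phase on the substituted carbon at carbon path, -48.1 kcal/mol, is higher than that on the substituted carbon at oxygen path, -52.6 kcal/mol. For a second reading of the barriers, the barrier in electronic energy above the separated molecules at B3LYP-D3(BJ)/def2-SVP in the gas phase on the substituted carbon at carbon path, 10.2 kcal/mol, and that on the substituted carbon at oxygen path, 9.7 kcal/mol, are about the same.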